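Groups at the reacting atoms, straight from the drawing `CSc1ccc([N:8]=[N+:4]=[N-:1])cc1.C/[CH:5]=[CH:6]\C=O>>CSc1ccc([N:8]2[N:4]=[N:1][C@@H:5](C)[C@H:6]2C=O)cc1`: N8 is the azide nitrogen on the aryl ring, and that ring has a thiomethyl group opposite N8. N1 is the terminal azide nitrogen, with N4 between them. On the alkene side, C5 carries a methyl group and C6 carries the aldehyde group. The step drawn here, read from left to right, is a 1,3-dipolar cycloaddition of an azide to an alkene. Two bonds form, N8-C6 and N1-C5, and the product has a five-membered ring of N8, N4, N1, C5 and C6. C6-C5 drops to a single bond, and N8-N4 drops to a single bond. The path studied here is the one with the aldehyde's carbonyl group s-trans to the reacting C6-C5 double bond.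

The forecaster reasoned that the thiomethyl group would push electron density into the azide and raise its reactivity toward this alkene. It expected the aldehyde to lower the alkene's frontier orbital and shrink the gap. Both effects should bring the barrier below that of a plain azide with a plain alkene. For the overall energy, the forecaster reasoned that two pi bonds would become two single bonds in a new ring. It expected the step to release a lot of energy. The lost conjugation between alkene and aldehyde should trim that release somewhat.

So how high is the saddle point? What follows is electronic energy at ωB97M-V/def2-TZVP on geometries from B3LYP-D3(BJ)/def2-SVP in the gas phase wherever nothing else is named, with each barrier counted from the separated molecules. The calculation puts the saddle point at a barrier in electronic energy above the separated molecules at ωB97M-V/def2-TZVP//B3LYP-D3(BJ)/def2-SVP in the gas phase that comes to 18.2 kcal/mol. The blind forecast of 18.5 kcal/mol for the barrier in electronic energy above the separated molecules at ωB97M-V/def2-TZVP//B3LYP-D3(BJ)/def2-SVP in the gas phase came out 0.3 kcal/mol too high, which counts as a hit.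

Now the kinds of energy, one at a time. With zero-point energy included, the same saddle point has a barrier in electronic energy with zero-point energy above the separated molecules at ωB97M-V/def2-TZVP//B3LYP-D3(BJ)/def2-SVP in the gas phase that comes to 19.3 kcal/mol. The enthalpy of activation is the enthalpy difference between the transition state and the starting point: electronic energy plus zero-point and thermal terms, plus the pressure-volume term. For enthalpy, the notes get a barrier in enthalpy above the separated molecules at ωB97M-V/def2-TZVP//B3LYP-D3(BJ)/def2-SVP in the gas phase that comes to 18.7 kcal/mol. Free energy is the next kind, and there the entry is a barrier in free energy (harmonic, 1 atm) above the separated molecules at ωB97M-V/def2-TZVP//B3LYP-D3(BJ)/def2-SVP in the gas phase that comes to 32.3 kcal/mol. Treating the low modes differently brings a barrier in free energy (low modes after Grimme, 1 atm) above the separated molecules at ωB97M-V/def2-TZVP//B3LYP-D3(BJ)/def2-SVP in the gas phase that comes to 33.2 kcal/mol. Changing the standard state gives a barrier in free energy (harmonic, 1 M) above the separated molecules at ωB97M-V/def2-TZVP//B3LYP-D3(BJ)/def2-SVP in the gas phase that comes to 30.4 kcal/mol. With both changes in place, the saddle point has a barrier in free energy (low modes after Grimme, 1 M) above the separated molecules at ωB97M-V/def2-TZVP//B3LYP-D3(BJ)/def2-SVP in the gas phase that comes to 31.3 kcal/mol.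

Next question: where does the count start? The two partners can also sit together as a complex, and that minimum at the reactant end of the path is a zero of its own. From that complex, the saddle point has a barrier in electronic energy above the complex of the two partners at ωB97M-V/def2-TZVP//B3LYP-D3(BJ)/def2-SVP in the gas phase that comes to 23.6 kcal/mol. The enthalpy entry from the same complex is a barrier in enthalpy above the complex of the two partners at ωB97M-V/def2-TZVP//B3LYP-D3(BJ)/def2-SVP in the gas phase that comes to 22.7 kcal/mol. For the standard-state free energy, the notes carry a barrier in free energy (harmonic, 1 M) above the complex of the two partners at ωB97M-V/def2-TZVP//B3LYP-D3(BJ)/def2-SVP in the gas phase that comes to 27.0 kcal/mol.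

Last, where the step leads. The step ends with a reaction energy in electronic energy between the separate, relaxed molecules of the two sides at ωB97M-V/def2-TZVP//B3LYP-D3(BJ)/def2-SVP in the gas phase that comes to -28.6 kcal/mol. The blind forecast of -27.0 kcal/mol for the reaction energy in electronic energy between the separate, relaxed molecules of the two sides at ωB97M-V/def2-TZVP//B3LYP-D3(BJ)/def2-SVP in the gas phase came out 1.6 kcal/mol too high, which counts as a hit. The path has a reaction energy in electronic energy between the minima at the two ends of the path at ωB97M-V/def2-TZVP//B3LYP-D3(BJ)/def2-SVP in the gas phase that comes to -23.3 kcal/mol. The geometry method gives a reaction energy in electronic energy between the minima at the two ends of the path at B3LYP-D3(BJ)/def2-SVP in the gas phase that comes to -16.9 kcal/mol.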